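`O=[C:9]1[C@@H:7]2C[C@H](c3cccc(Cl)c3)[C@@H:1]([CH:6]=[CH:2]2)[O:5]1`

I start at the reacting atoms. C1 carries the ring oxygen O5 and is bonded to the alkene carbon C6. The other carbon neighbour of C1 bears the chlorophenyl ring. C7 carries the carbonyl carbon C9 and is bonded to the alkene carbon C2 and to a methylene group. C9 is bonded to O5, so the ester group bridges C1 and C7. Here is the step as drawn: `O=[C:9]1[C@@H:7]2C[C@H](c3cccc(Cl)c3)[C@@H:1]([CH:6]=[CH:2]2)[O:5]1>>O=[C:9]=[O:5].Clc1cccc([C@H]2C[CH:7]=[CH:2][CH:6]=[CH:1]2)c1`. As drawn, from left to right, this step is a retro-Diels-Alder loss of carbon dioxide from the bicyclic adduct of a 2-pyrone and an alkene.

I list the bonds. Two bonds break: C7-C9 and C1-O5. C2-C6 drops to a single bond. C7-C2 rises to a double bond, and C6-C1 rises to a double bond. O5-C9 rises to a double bond as well, and C9 leaves with O5 as carbon dioxide.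

What would one expect from these structures? The forecaster reasoned that a stretched C1-O5 would put partial positive charge on C1, and that the alkene at C6 could delocalize it. It expected the carbonyl group on O5 to take up the negative charge. C1-O5 should therefore be the softer bond and should lengthen first, and C7-C9 should lag behind it. The forecaster concluded that the path should pass a single transition state with no intermediate, in one stage. It reasoned that two sigma bonds would have to loosen at the saddle point, and that this should set the barrier. It thought that the bonds would have to stretch before the driving force was felt, so the transition state should be central.

Now I fix my terms: unless something else is named, an energy here is an electronic energy at B3LYP-D3(BJ)/def2-SVP in the gas phase, and a barrier is counted from the minimum at the reactant end of the path. One more term: by bond order is meant the Wiberg bond order in the IAO basis, by charge the IAO charge.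

I watch C7-C9 and C1-O5: 1% into the stretch of the path in which the bonds change, the electronic energy at B3LYP-D3(BJ)/def2-SVP in the gas phase stands at 7.6 kcal/mol above the minimum at the reactant end of the path; C7-C9 is 1.52 Å long (bond order 0.93), C1-O5 is 1.62 Å long (0.82).

Where does the transition state lie? The transition state comes at 53% of the stretch of the path in which the bonds change. The blind forecast that the transition state would be central holds: judged by how far the bond changes have come at the transition state, 54% on average (under 40% early, over 60% late), the transition state is central; the per cent of the stretch says where it lies on the way, which is another measure.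

Do C1-O5 and C7-C9 change at one time or one after the other? C1-O5 reaches half of its change at 39% of the stretch of the path in which the bonds change, and C7-C9 reaches half of its change at 61% of that stretch. As to the sequence, the blind forecast that C1-O5 would change before C7-C9 along the path holds: along the path C7-C9 lags behind C1-O5.

How high is the climb? The calculation yields a barrier in electronic energy above the minimum at the reactant end of the path at ωB97M-V/def2-TZVP//B3LYP-D3(BJ)/def2-SVP in the gas phase that comes to 40.6 kcal/mol. Beside it stands a barrier in electronic energy above the minimum at the reactant end of the path at B3LYP-D3(BJ)/def2-SVP in the gas phase that comes to 32.9 kcal/mol. The blind forecast of 31.0 kcal/mol for the barrier in electronic energy above the minimum at the reactant end of the path at B3LYP-D3(BJ)/def2-SVP in the gas phase was 1.9 kcal/mol too low, which counts as a hit. The shape of the profile comes next: the blind forecast that the path would run in one stage holds: the path has a single stage.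

I turn back to C7-C9 and C1-O5: 77% into the stretch of the path in which the bonds change, the electronic energy at B3LYP-D3(BJ)/def2-SVP in the gas phase stands at 24.5 kcal/mol above the minimum at the reactant end of the path; C7-C9 is 2.08 Å long (bond order 0.25), C1-O5 is 2.40 Å long (0.07). At 77% of that stretch the path is not yet at its end: the energy there lies 33.5 kcal/mol above the minimum at the product end of the path. Last comes a reaction energy of -9.0 kcal/mol in electronic energy between the minima at the two ends of the path at B3LYP-D3(BJ)/def2-SVP in the gas phase.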